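`CC[N+:5](=[CH2:6])[O-:8].CCOC[C:2]#[CH:7]`

Bonds to make: C6-C2 and O8-C7, in `CC[N+:5](=[CH2:6])[O-:8].CCOC[C:2]#[CH:7]>>CCOC[C:2]1=[CH:7][O:8][N:5](CC)[CH2:6]1`. Bonds to break outright: none as drawn. C6-N5 drops to a single bond, and C2-C7 goes from a triple bond to a double bond.

As drawn, from left to right, this step is a 1,3-dipolar cycloaddition of a nitrone to an alkyne.

Reading the partners: `[CH2:6]=[N+:5]([O-:8])CC` has C6 doubly bonded to N5, and N5 carries O8 and an ethyl group, with a formal plus on N5 and a formal minus on O8. Then `[CH:7]#[C:2]COCC` has the triple bond C2-C7, with a hydrogen on C7 and the ethoxymethyl group on C2. The product `CCOC[C:2]1=[CH:7][O:8][N:5](CC)[CH2:6]1` holds a ring of five atoms as drawn: C2, C7, O8, N5 and C6.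

At the saddle point the reacting atoms form a ring of five atoms. The saddle point and the minima on both sides were optimised at B3LYP-D3(BJ)/def2-SVP in the gas phase, and every other level here is a single point on those geometries. How high is the barrier at the geometry's own level? What does each single point give on those structures? And how big is each shift against the geometry's own level?

One convention for these notes: unless the sentence names something else, read every energy as electronic energy at B3LYP-D3(BJ)/def2-SVP in the gas phase and every barrier as measured from the separated molecules.

The geometry's own level gives a 6.6 kcal/mol barrier above the separated molecules, in electronic energy at B3LYP-D3(BJ)/def2-SVP in the gas phase. The single points open with a 14.2 kcal/mol barrier above the separated molecules, in electronic energy at B3LYP/6-31G(d)//B3LYP-D3(BJ)/def2-SVP in the gas phase. Next in line stands an 11.7 kcal/mol barrier above the separated molecules, in electronic energy at B3LYP-D3(BJ)/def2-TZVP//B3LYP-D3(BJ)/def2-SVP in the gas phase. Then the calculation has an 11.0 kcal/mol barrier above the separated molecules, in electronic energy at M06-2X/6-311+G(d,p)//B3LYP-D3(BJ)/def2-SVP in the gas phase. The remaining pair starts with an 8.7 kcal/mol barrier above the separated molecules, in electronic energy at ωB97X-D/def2-SVP//B3LYP-D3(BJ)/def2-SVP in the gas phase. It closes with a 13.4 kcal/mol barrier above the separated molecules, in electronic energy at ωB97X-D/def2-TZVP//B3LYP-D3(BJ)/def2-SVP in the gas phase.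

Now the reaction energies, in the same sequence of levels. The geometry's own level has a reaction energy of -51.6 kcal/mol between the separate, relaxed molecules of the two sides, in electronic energy at B3LYP-D3(BJ)/def2-SVP in the gas phase. The single points open with a reaction energy of -47.8 kcal/mol between the separate, relaxed molecules of the two sides, in electronic energy at B3LYP/6-31G(d)//B3LYP-D3(BJ)/def2-SVP in the gas phase. Next stands a reaction energy of -44.0 kcal/mol between the separate, relaxed molecules of the two sides, in electronic energy at B3LYP-D3(BJ)/def2-TZVP//B3LYP-D3(BJ)/def2-SVP in the gas phase. Then comes a reaction energy of -50.2 kcal/mol between the separate, relaxed molecules of the two sides, in electronic energy at M06-2X/6-311+G(d,p)//B3LYP-D3(BJ)/def2-SVP in the gas phase. The remaining pair starts with a reaction energy of -56.6 kcal/mol between the separate, relaxed molecules of the two sides, in electronic energy at ωB97X-D/def2-SVP//B3LYP-D3(BJ)/def2-SVP in the gas phase. It closes with a reaction energy of -49.6 kcal/mol between the separate, relaxed molecules of the two sides, in electronic energy at ωB97X-D/def2-TZVP//B3LYP-D3(BJ)/def2-SVP in the gas phase.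

Back to the barrier, for the shifts, level by level. Starting with the opening single point, in electronic energy in the gas phase, the change from B3LYP-D3(BJ)/def2-SVP to B3LYP/6-31G(d)//B3LYP-D3(BJ)/def2-SVP raises the barrier, counted from the separated molecules, by 7.6 kcal/mol. For the next one, in electronic energy in the gas phase, the change from B3LYP-D3(BJ)/def2-SVP to B3LYP-D3(BJ)/def2-TZVP//B3LYP-D3(BJ)/def2-SVP raises the barrier, counted from the separated molecules, by 5.1 kcal/mol. Moving on, in electronic energy in the gas phase, the change from B3LYP-D3(BJ)/def2-SVP to M06-2X/6-311+G(d,p)//B3LYP-D3(BJ)/def2-SVP raises the barrier, counted from the separated molecules, by 4.4 kcal/mol. In the remaining pair, in electronic energy in the gas phase, the change from B3LYP-D3(BJ)/def2-SVP to ωB97X-D/def2-SVP//B3LYP-D3(BJ)/def2-SVP raises the barrier, counted from the separated molecules, by 2.1 kcal/mol. And to close the notes, in electronic energy in the gas phase, the change from B3LYP-D3(BJ)/def2-SVP to ωB97X-D/def2-TZVP//B3LYP-D3(BJ)/def2-SVP raises the barrier, counted from the separated molecules, by 6.8 kcal/mol.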